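`C[n:8]1[n:2][n:7][c:4](-c2ccc(-c3ccc(Cl)cc3)cc2)[n:6]1`

Two bonds have to break, C4-N7 and N8-N2, and no new bond is made between atoms not already joined: `C[n:8]1[n:2][n:7][c:4](-c2ccc(-c3ccc(Cl)cc3)cc2)[n:6]1>>C[N-:8][N+:6]#[C:4]c1ccc(-c2ccc(Cl)cc2)cc1.[N:2]#[N:7]`. The step drawn here, read from left to right, is a loss of dinitrogen from a 2-substituted tetrazole to a nitrile imine.

What is the reactant? `C[n:8]1[n:2][n:7][c:4](-c2ccc(-c3ccc(Cl)cc3)cc2)[n:6]1` holds a five-membered ring of four nitrogens and one carbon. The ring runs N8, N2, N7, C4, N6, with N6 joined back to N8.

Where do the two breaking bonds lie in that ring? They share no atom. N2 and N7 stand next to each other on one side, and N6 is the single atom between C4 and N8 on the other.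

What sits at the reacting atoms? N8 carries a methyl group. C4 carries a benzene ring, and at the para position of that ring stands a second benzene ring, with a chlorine atom para to the link between the two. N2, N7 and N6 carry no substituent.

What leaves? N2 and N7 come out of the ring as a pair, and they are the two atoms of `[N:2]#[N:7]`, with N2-N7 drawn as a triple bond.

What is left behind? The atoms N8, N6 and C4 make an open chain, `C[N-:8][N+:6]#[C:4]c1ccc(-c2ccc(Cl)cc2)cc1`. N8 has the negative formal charge, N6 has the positive formal charge, and C4-N6 is drawn as a triple bond.

Every barrier here is an electronic energy at B3LYP-D3(BJ)/def2-SVP; the structures are the gas-phase ones throughout, and a solvent model is laid on them in single-point calculations; every barrier is taken from the reactant at its lowest located minimum. This step's barrier is 44.0 kcal/mol in the gas phase and 47.2 kcal/mol in a conductor-like polarizable continuum model of acetonitrile, a shift of +3.2 kcal/mol with the change of medium. Across the 274 steps counted in this class, eight of ten shifts lie from +1.0 kcal/mol to +3.6 kcal/mol, around a median of +3.0 kcal/mol; this step belongs to those counted and lies within that span. With a further step of the class in view, the barrier in the conductor-like model of acetonitrile is estimated as the one in the gas phase plus 3.0 kcal/mol, plus or minus 2.0 kcal/mol, the span's greatest distance from the median; the margin takes up the spread of the shift: how near a continuum model comes to a real solvent is another matter; at 2.0 kcal/mol the margin is over half of the median's 3.0 kcal/mol: the rule says which way the barrier shifts rather than how far. Carried out on this step, the rule gives 44.0 kcal/mol plus 3.0 kcal/mol, that is 47.0 kcal/mol, beside 47.2 kcal/mol computed in the conductor-like model of acetonitrile, so that 0.2 kcal/mol lies between the two, inside the margin; with nothing added the gap would be 3.2 kcal/mol.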